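Bonds to make in `O=[N+]([O-])/[CH:1]=[CH:6]/[CH:8]=[CH2:3].C[C:9](C)=[CH:5]C=O>>C[C:9]1(C)[C@H:1]([N+](=O)[O-])[CH:6]=[CH:8][CH2:3][C@@H:5]1C=O`: C3-C5 and C1-C9, and nothing breaks outright. Reading the drawing atom by atom, C3-C8 drops to a single bond, C6-C1 drops to a single bond, C5-C9 drops to a single bond, and C8-C6 rises to a double bond. The nitro group stays on C1, the two methyl groups stay on C9, and the formyl group stays on C5. The drawn product has a six-membered ring of C1, C6, C8, C3, C5 and C9, with its one carbon-carbon double bond between C6 and C8. The step drawn here, read from left to right, is a Diels-Alder reaction.

The saddle point and the minima on both sides were optimised at B3LYP-D3(BJ)/def2-SVP in the gas phase. At the saddle point the reacting atoms form a ring of six atoms; the transition state is endo, with formyl as the reference group, and s-cis at the carbonyl group on C5. Every other level here is a single point on those geometries.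

Open questions for later me: how high is the barrier at the geometry's own level? What do single points with another functional give on the same geometries, and what do they give with another basis set? What becomes of the reaction energy in each case?

What follows is electronic energy at B3LYP-D3(BJ)/def2-SVP in the gas phase, with each barrier counted from the separated molecules, wherever nothing else is named. The geometry's own level gives the step a 12.4 kcal/mol barrier at B3LYP-D3(BJ)/def2-SVP in the gas phase, in electronic energy, above the separated molecules. Across the whole step, the calculation has a reaction energy of -37.7 kcal/mol at B3LYP-D3(BJ)/def2-SVP in the gas phase, in electronic energy, between the separate, relaxed molecules of the two sides.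

Now the functional, with the basis set kept. The saddle point comes with a 25.7 kcal/mol barrier at B3LYP/def2-SVP//B3LYP-D3(BJ)/def2-SVP in the gas phase, in electronic energy, above the separated molecules. The two sides of the step stand at a reaction energy of -25.5 kcal/mol at B3LYP/def2-SVP//B3LYP-D3(BJ)/def2-SVP in the gas phase, in electronic energy, between the separate, relaxed molecules of the two sides. Going from B3LYP-D3(BJ)/def2-SVP to B3LYP/def2-SVP//B3LYP-D3(BJ)/def2-SVP, in electronic energy in the gas phase, raises the barrier, counted from the separated molecules, by 13.3 kcal/mol.

Next the basis set, with the functional of the geometry's level kept. What do these single points show? The saddle point comes with a 17.5 kcal/mol barrier at B3LYP-D3(BJ)/def2-TZVP//B3LYP-D3(BJ)/def2-SVP in the gas phase, in electronic energy, above the separated molecules. The two sides of the step stand at a reaction energy of -29.2 kcal/mol at B3LYP-D3(BJ)/def2-TZVP//B3LYP-D3(BJ)/def2-SVP in the gas phase, in electronic energy, between the separate, relaxed molecules of the two sides. Going from B3LYP-D3(BJ)/def2-SVP to B3LYP-D3(BJ)/def2-TZVP//B3LYP-D3(BJ)/def2-SVP, in electronic energy in the gas phase, raises the barrier, counted from the separated molecules, by 5.1 kcal/mol. Outside that comparison, ωB97M-V/def2-TZVP, which benchmarks usually find more accurate, gives this step a barrier of 19.5 kcal/mol and a reaction energy of -42.1 kcal/mol on the same geometries.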